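`C[C:4](C)=[S+:3][O-:2].Fc1c(F)c(F)c([C:8]#[CH:9])c(F)c1F`

The question is what barrier each of four levels of theory gives for one saddle point of the step below, and how far those barriers lie from one another.

Two methyl groups sit on C4, which is double-bonded to S3. S3 carries a formal positive charge, and O2, bonded to it, a formal negative charge. In the other molecule a pentafluorophenyl ring sits on C8 of the triple bond, and C9 at the far end of that bond bears a hydrogen. The step as drawn is `C[C:4](C)=[S+:3][O-:2].Fc1c(F)c(F)c([C:8]#[CH:9])c(F)c1F>>C[C:4]1(C)[S:3][O:2][CH:9]=[C:8]1c1c(F)c(F)c(F)c(F)c1F`. The step drawn here, read from left to right, is a 1,3-dipolar cycloaddition of a sulfine (a thiocarbonyl oxide) to an alkyne.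

Two bonds must form. C4 joins C8, the carbon bearing the pentafluorophenyl ring, and O2 joins C9, the carbon bearing the hydrogen. C8-C9, triple on the left of the arrow, is double on the right, and C4-S3, double on the left, is single on the right. At the saddle point the reacting atoms form a ring of five atoms. The saddle point and the minima on both sides were optimised at B3LYP-D3(BJ)/def2-SVP, and every other level here is a single point on those geometries.

How high is the barrier at the geometry's own level, and what do the other three levels give? Barriers are counted from the separated molecules; unless something else is named they are given in electronic energy, in the gas phase, at B3LYP-D3(BJ)/def2-SVP. The calculation gives a 10.5 kcal/mol barrier in electronic energy above the separated molecules at B3LYP-D3(BJ)/def2-SVP in the gas phase. A single point with another basis set yields a 19.8 kcal/mol barrier in electronic energy above the separated molecules at B3LYP-D3(BJ)/def2-TZVP//B3LYP-D3(BJ)/def2-SVP in the gas phase. A third basis set brings a 10.8 kcal/mol barrier in electronic energy above the separated molecules at B3LYP-D3(BJ)/6-31G(d)//B3LYP-D3(BJ)/def2-SVP in the gas phase. The fourth level supplies a 14.1 kcal/mol barrier in electronic energy above the separated molecules at M06-2X/6-31G(d)//B3LYP-D3(BJ)/def2-SVP in the gas phase.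

What does the step as a whole come to, from the left of the arrow to the right? The calculation puts it at a reaction energy of -59.0 kcal/mol in electronic energy between the separate, relaxed molecules of the two sides at B3LYP-D3(BJ)/def2-SVP in the gas phase. The first single point yields a reaction energy of -40.1 kcal/mol in electronic energy between the separate, relaxed molecules of the two sides at B3LYP-D3(BJ)/def2-TZVP//B3LYP-D3(BJ)/def2-SVP in the gas phase. Then comes a reaction energy of -58.3 kcal/mol in electronic energy between the separate, relaxed molecules of the two sides at B3LYP-D3(BJ)/6-31G(d)//B3LYP-D3(BJ)/def2-SVP in the gas phase. The series closes with a reaction energy of -63.8 kcal/mol in electronic energy between the separate, relaxed molecules of the two sides at M06-2X/6-31G(d)//B3LYP-D3(BJ)/def2-SVP in the gas phase.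

How far does each barrier lie from the one at the geometry's own level? For the first single point, going from B3LYP-D3(BJ)/def2-SVP to B3LYP-D3(BJ)/def2-TZVP//B3LYP-D3(BJ)/def2-SVP, in electronic energy in the gas phase, raises the barrier, counted from the separated molecules, by 9.3 kcal/mol. For the second, going from B3LYP-D3(BJ)/def2-SVP to B3LYP-D3(BJ)/6-31G(d)//B3LYP-D3(BJ)/def2-SVP, in electronic energy in the gas phase, moves the barrier, counted from the separated molecules, by 0.3 kcal/mol, which counts as about the same. For the third, going from B3LYP-D3(BJ)/def2-SVP to M06-2X/6-31G(d)//B3LYP-D3(BJ)/def2-SVP, in electronic energy in the gas phase, raises the barrier, counted from the separated molecules, by 3.7 kcal/mol.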